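`O=C1CC[N+:8](=[CH2:5])[N-:2]1.CC[C:1](C)=[CH2:7]>>CC[C@@:1]1(C)[CH2:5][N:8]2CCC(=O)[N:2]2[CH2:7]1`

`O=C1CC[N+:8](=[CH2:5])[N-:2]1.C[C:1](C1CC1)=[CH2:7]>>C[C@@:1]1(C2CC2)[CH2:5][N:8]2CCC(=O)[N:2]2[CH2:7]1`

The two reactions drawn here belong to one class: read from left to right, each is a 1,3-dipolar cycloaddition of an azomethine imine to an alkene.

One group separates the two structures: C1 of the alkene bears an ethyl group in the ethyl member and a cyclopropyl group in the cyclopropyl member. Both members have the same partner, an azomethine imine built on a five-membered ring of two adjacent nitrogens, two methylene groups and a carbonyl carbon. In that partner N8 carries the formal plus charge and is double-bonded to a methylene end, C5; N2 carries the formal minus charge and is bonded to the carbonyl carbon. The alkene in each member is a terminal one: C7 is its methylene end, and C1 also holds a methyl group. In both reactions two bonds form, C5-C1 and N2-C7. C5-N8 drops to a single bond, and C1-C7 drops to a single bond. The changed group sits directly on C1, an atom that gains a bond. Each product is a bicycle of two five-membered rings that share a nitrogen-nitrogen bond. Its new ring runs through C1, C5, N8, N2 and C7, and C1 is now a ring carbon holding the methyl group and the ethyl or cyclopropyl group.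

Every barrier below is computed at B3LYP-D3(BJ)/def2-SVP in the gas phase; gaps of 1.0 kcal/mol or less are left uncalled; both kinds of energy rest on the geometries computed at B3LYP-D3(BJ)/def2-SVP, and the harmonic frequencies are computed there too; for either member a barrier is the height above the separated molecules; to get the zero-point-corrected energy, the harmonic vibrations' zero-point energy is added to the electronic energy.

The ethyl member's barrier stands at 9.7 kcal/mol and the cyclopropyl member's at 8.0 kcal/mol in electronic energy, a gap of 1.7 kcal/mol with the cyclopropyl member as the lower.

In the zero-point-corrected energy the barrier is 11.2 kcal/mol for the ethyl member and 9.7 kcal/mol for the cyclopropyl member: the cyclopropyl member has the lower barrier, by 1.5 kcal/mol.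

The barriers move by +1.5 kcal/mol for the ethyl member and by +1.7 kcal/mol for the cyclopropyl member between electronic energy and the zero-point-corrected energy; the cyclopropyl member's barrier less the ethyl member's makes a gap of -1.7 kcal/mol before the change and of -1.5 kcal/mol after, a move of 0.2 kcal/mol.

With 66 pairs of 96 reactions of this class counted, 1.6 kcal/mol is the median size of a barrier's move and 0.2 kcal/mol that of a gap's; eight of ten gaps move by 0.4 kcal/mol or less; among the 42 pairs with a called gap in electronic energy the order is the same in the zero-point-corrected energy for 42, the other way round for none and too close to call for none; this pair is among those counted.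

If a further pair of this class is in question, the gap in the zero-point-corrected energy is estimated as the gap in electronic energy, plus or minus 0.4 kcal/mol in eight cases of ten; a barrier by itself moves by 1.6 kcal/mol in the median, at least twice as far as a gap (0.2 kcal/mol); these numbers leave aside how near the harmonic treatment comes to the truth.

The gap of this pair moves by 0.2 kcal/mol, which lies within the 0.4 kcal/mol that covers eight cases of ten; the cyclopropyl member has the lower barrier in electronic energy and in the zero-point-corrected energy alike: the order holds.

How often such an estimate holds was counted on some computed cases of the class; for further cases it may hold less often.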